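Student: In `[cH:6]1[cH:1][cH:8][n:5][n:2][cH:11]1.COC[C:3](C)=[CH2:10]>>COC[C@:3]1(C)[C@@H:11]2[CH:6]=[CH:1][C@@H:8]([N:5]=[N:2]2)[CH2:10]1`, C8-C10 and C11-C3 have to be made, but what has to be broken, and what does each molecule turn into?

Tutor: The two molecules on the left are `c1ccnnc1` and `C=C(C)COC`, and the one on the right is `COC[C@@]1(C)C[C@H]2C=C[C@@H]1N=N2`.

The step drawn here, read from left to right, is a Diels-Alder reaction of an azine with an alkene or allene.

Pyridazine is the six-membered ring of four carbons and the adjacent nitrogens N5 and N2. The other molecule has a double bond joining the methylene end C10 to C3, and C3 carries a methyl group and a methoxymethyl group. In the ring, C8 stands next to N5 and C11 next to N2, each of these two carbons carrying one hydrogen, and they lie three ring bonds apart. Two bonds form: C8-C10 and C11-C3. No atom leaves either molecule, and what is given up is double-bond character alone. C10-C3 drops to a single bond. C8-N5, N2-C11, C1-C8 and C6-C11 each drop to a single bond, while N5-N2 and C6-C1 each rise to a double bond. The product is a bicyclic molecule with C8 and C11 as bridgeheads, joined by three bridges of two atoms each: N5 and N2, C1 and C6, C10 and C3. C3 is now a quaternary carbon, and C3, C8 and C11 are stereocentres as drawn.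

Both reaction energies are taken between the separate, relaxed molecules of the two sides, the reactant side's energy being taken off the product side's; the geometries, the harmonic frequencies and the energies all come from one level, B3LYP-D3(BJ)/def2-SVP in the gas phase; the class is one in which two molecules become one; 298.15 K, every species an ideal gas at 1 atm. In electronic energy the reaction energy is -8.4 kcal/mol, in free energy 9.2 kcal/mol: this step's correction comes to +17.6 kcal/mol. Two molecules end as one, so free motion has turned into vibration: the entropy term alone comes to +14.9 kcal/mol; the rest of the correction, +2.7 kcal/mol, is zero-point energy and thermal enthalpy. Leaving the class aside and counting all 22,021 computed steps in which two molecules become one, none larger than 28 non-hydrogen atoms, the middle one of the corrections is +18.1 kcal/mol; four in five stay between +16.1 kcal/mol and +19.7 kcal/mol; a step of an unknown class can go by this: add 18.1 kcal/mol to its electronic reaction energy, give or take 2.0 kcal/mol. That margin comes from the classes counted, most of them cycloadditions, and does not hold for every class: many steps that join two molecules add only about 15 kcal/mol. Counting this class alone, 586 steps give a median correction of +18.7 kcal/mol, four in five between +17.4 kcal/mol and +20.2 kcal/mol; this step lies inside that range. With the class known, add 18.7 kcal/mol to a further step's electronic reaction energy to get the one in free energy, with a margin of 1.5 kcal/mol, as far as that range reaches from the median; the two margins come from how far the corrections scatter; the error of the level itself is in neither. For this step the coarser estimate is 9.7 kcal/mol, the computed value 9.2 kcal/mol: 0.5 kcal/mol away, inside the coarser rule's margin of 2.0 kcal/mol. By the class's rule the estimate is -8.4 kcal/mol plus 18.7 kcal/mol, or 10.3 kcal/mol: a gap of 1.1 kcal/mol to the computed 9.2 kcal/mol, inside that rule's margin of 1.5 kcal/mol; of the two the rule by the count of molecules lands nearer.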